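Which bonds have to be made and broken, named atom by atom, in `C[C@@H:7]1[CH:4]=[C:9](C2OCCO2)[CH2:6][N:3]=[N:1]1>>C/[CH:7]=[CH:4]\[C:9](C1OCCO1)=[CH2:6].[N:3]#[N:1]`? The step drawn here, read from left to right, is a retro-Diels-Alder loss of dinitrogen from a 3,6-dihydropyridazine to a diene.

Two bonds break: C7-N1 and C6-N3. With both of them gone, N3 and N1 leave the ring as a pair and form dinitrogen, `[N:3]#[N:1]`, in which N3-N1 rises to a triple bond. Among the carbons, C7-C4 rises to a double bond, C9-C6 rises to a double bond, and C4-C9 drops to a single bond.

The reactant, `C[C@@H:7]1[CH:4]=[C:9](C2OCCO2)[CH2:6][N:3]=[N:1]1`, is a six-membered ring running N1, N3, C6, C9, C4, C7, with double bonds at N3-N1 and C4-C9. C7 is a stereocentre and carries a methyl group and one hydrogen. C4 carries one hydrogen, and C6 carries two. C9 carries a dioxolane ring, bonded through the ring carbon that lies between its two oxygens.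

The carbon product, `[CH2:6]=[C:9](/[CH:4]=[CH:7]\C)C1OCCO1`, is an open chain running C7, C4, C9, C6, with a methylene end at C6. Its C7-C4 double bond is drawn cis, with the methyl group and C9 on the same side.

The energies are electronic, in the gas phase; a reaction energy is the difference between the separate, relaxed molecules of the two sides; one set of geometries, optimised at B3LYP-D3(BJ)/def2-SVP, serves both levels. The reaction energy of this step is -33.6 kcal/mol at M06-2X/def2-TZVP, -32.4 kcal/mol at ωB97M-V/def2-TZVP; the shift is +1.2 kcal/mol. For this class (345 counted steps), the median shift is +1.1 kcal/mol and eight of ten fall between +0.6 kcal/mol and +1.8 kcal/mol; among those counted, this step lies inside that span. Given a further step of the class, the estimate of the reaction energy at ωB97M-V/def2-TZVP is the value at M06-2X/def2-TZVP plus 1.1 kcal/mol, with a margin of 0.7 kcal/mol, as far as that span reaches from the median; such a margin covers the move from one level to the other and says nothing of the error left at the second. Worked on this step, -33.6 kcal/mol plus 1.1 kcal/mol makes -32.5 kcal/mol; the calculation at ωB97M-V/def2-TZVP has -32.4 kcal/mol; 0.1 kcal/mol apart, inside the margin.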